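Which bonds have to be made and broken in `FC(F)/[N:9]=[CH:1]/[CH:2]=[CH:3]\[O:5][SiH3:8]>>FC(F)[N:9](/[CH:1]=[CH:2]\[CH:3]=[O:5])[SiH3:8]`? N9-Si8 forms and O5-Si8 breaks.

The step drawn here, read from left to right, is a 1,5-shift of a silyl group from oxygen to nitrogen.

What sits at the reacting atoms in the reactant? The silyl group, a silicon with three hydrogens, is bound to O5, and O5 is bound to C3. C3 carries one hydrogen and a double bond to C2. C2 carries one hydrogen and is joined to C1, which carries one hydrogen and a double bond to N9. N9 bears the difluoromethyl group.

What is new in the product? C3-O5 rises to a double bond and C1-C2 rises to a double bond, while N9-C1 drops to a single bond and C2-C3 drops to a single bond. O5 is an aldehyde oxygen on C3, and N9 bears the silyl group.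

Barriers from the reactant at its lowest located minimum, in electronic energy, in the gas phase, on geometries optimised at B3LYP-D3(BJ)/def2-SVP.

From B3LYP/def2-SVP to B3LYP-D3(BJ)/def2-SVP this step's barrier goes from 4.6 kcal/mol to 4.0 kcal/mol: by -0.6 kcal/mol. In its class the 38 steps computed alike have a median move of -1.7 kcal/mol; eight of ten moves range from -4.1 kcal/mol to -1.0 kcal/mol: this step lies over the upper end of that span.

The class moves by -1.7 kcal/mol in the median, by less than its allowance; on a single step the median may help or not; for a next step computed alike, put the B3LYP-D3(BJ)/def2-SVP barrier at the B3LYP/def2-SVP barrier plus the class's median, allowance 2.4 kcal/mol: the sum lay that near in eight of ten or more of the steps counted. Before anything is added, this step's two barriers stand 0.6 kcal/mol apart; counting the median in, the sum is 2.9 kcal/mol, the distance 1.1 kcal/mol: within the allowance; here the barrier at B3LYP/def2-SVP taken as it is lies nearer than the sum; the allowance is the longer of the span's two sides from the median, so a step beyond the end nearer the median can still lie within the allowance. This step does not belong to the 38 steps counted.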